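`C[C:3]#[CH:8].COc1ccc([S:9][OH:1])cc1>>COc1ccc([S@@:9](/[CH:8]=[CH:3]/C)=[O:1])cc1`

`C[C:3]#[CH:8].C1CC1[S:9][OH:1]>>C/[CH:3]=[CH:8]/[S@:9](C1CC1)=[O:1]`

Taken from left to right as drawn, each of the two reactions is a syn addition of a sulfenic acid to an alkyne over five centres, giving the vinyl sulfoxide.

The single change: S9 carries a 4-methoxyphenyl group in the 4-methoxyphenyl member and a cyclopropyl group in the cyclopropyl member. Each left-hand side holds two molecules. One is the alkyne, with a methyl group on C3 and a hydrogen on the end carbon C8. The other is the sulfenic acid, where S9 bears the changed group and O1, and O1 bears H1. Each right-hand side holds one molecule, the vinyl sulfoxide: S9 bears the changed group, O1 and C8, and C3 bears the methyl group and the former H1. The bond changes are common to both members. C3-H1 forms and C8-S9 forms, while O1-H1 breaks. C3-C8 is drawn as a triple bond on the left and as a double bond on the right. The sulfur-oxygen bond is drawn single on the left and double on the right. The changed group sits directly on S9 on both sides, attached through a ring carbon in each member. S9 is an atom whose bonds change. The group stands next to O1 on both sides and next to C8 on the right-hand side.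

The reaction energies compared come from the single level B3LYP-D3(BJ)/def2-SVP, for the gas phase; lower means further towards the negative; at 1.0 kcal/mol or less apart, two reaction energies are too close to call; right-hand side less left-hand side, taken between the separate, relaxed molecules of the two sides: that is either member's reaction energy; structures are not part of the comparison: reactants and products are those of B3LYP-D3(BJ)/def2-SVP, and so are the harmonic frequencies; the conditions behind a free energy are an ideal gas at 1 atm for each molecule, and 298.15 K; both reactions join two molecules into one; the entropy lost with the free motion of two molecules enters only the free energy, with a plus sign.

In electronic energy, -24.3 kcal/mol is computed as the reaction energy of the 4-methoxyphenyl member, -26.3 kcal/mol as that of the cyclopropyl member, so that the cyclopropyl member lies 2.0 kcal/mol lower.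

The reaction energies in free energy are -10.0 kcal/mol (the 4-methoxyphenyl member) and -11.9 kcal/mol (the cyclopropyl member); the cyclopropyl member's reaction energy is the lower of the two, by 1.9 kcal/mol.

The difference, the cyclopropyl member's reaction energy less the 4-methoxyphenyl member's, is what a formal exchange would cost or give: the cyclopropyl member's reaction forwards together with the 4-methoxyphenyl member's backwards.

On going from electronic energy to free energy the reaction energy of the 4-methoxyphenyl member shifts by +14.3 kcal/mol, the one of the cyclopropyl member by +14.4 kcal/mol; the difference reads -2.0 kcal/mol in electronic energy and -1.9 kcal/mol in free energy and so changes by 0.1 kcal/mol.

For this class the count runs over 279 pairs, which draw on 200 reactions: a reaction energy shifts by 14.5 kcal/mol in the median, a difference by 0.4 kcal/mol (sizes only); eight in ten differences change by 0.7 kcal/mol at most; 191 pairs can be ranked in electronic energy, and in free energy the ranking is unchanged in 178, reversed in none and lost, as too close, in 13; the pairs counted for the class include this pair.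

Given a further pair from this class, the difference in electronic energy is kept as the estimate in free energy, with 0.7 kcal/mol either way covering eight cases out of ten; in 178 of the 191 ranked pairs the lower member stays the same; one reaction energy alone shifts by 14.5 kcal/mol in the median, at least double the 0.4 kcal/mol of a difference; the counts compare one setting with the other and give no verdict on the harmonic treatment.

Held against that rule, this pair's difference changes by 0.1 kcal/mol, within the rule's 0.7 kcal/mol; in electronic energy as in free energy, the lower reaction energy belongs to the cyclopropyl member.

How often such an estimate holds was counted on some computed cases of the class; for further cases it may hold less often.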